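`C[C@@H:5]1[C:7](=O)[CH:8]=[C:2]1c1c(F)c(F)c(F)c(F)c1F`

What sits on the reacting atoms? C7 is a carbonyl carbon, C5 carries a methyl group, C2 carries the pentafluorophenyl group, and C8 carries one hydrogen. The ring of the reactant has four members. The reaction as drawn is `C[C@@H:5]1[C:7](=O)[CH:8]=[C:2]1c1c(F)c(F)c(F)c(F)c1F>>C/[CH:5]=[C:2](/c1c(F)c(F)c(F)c(F)c1F)[CH:8]=[C:7]=O`. C7-C5 breaks, and no bond forms. C8-C2 drops to a single bond. C7-C8 rises to a double bond, and C2-C5 rises to a double bond. As drawn, from left to right, this step is an electrocyclic ring opening of a cyclobutenone to a vinylketene.

What could one say before any calculation? The forecaster expected the methyl group on C5 to weaken the breaking bond and to ease the barrier a little. It reasoned that the pentafluorophenyl group would have a small effect on the barrier. The forecaster judged that opening the ring would roughly pay for the ketene, which it thought intrinsically less stable. The forecaster expected the conjugation in the open chain to tip the reaction energy slightly downhill.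

A barrier needs a definition before it means anything, so what exactly is being counted? Unless something else is named, an energy here is an electronic energy at ωB97M-V/def2-TZVP on geometries from B3LYP-D3(BJ)/def2-SVP in the gas phase, and a barrier is counted from the reactant at its lowest located minimum. On that footing the calculation finds a 33.7 kcal/mol barrier in electronic energy above the reactant at its lowest located minimum at ωB97M-V/def2-TZVP//B3LYP-D3(BJ)/def2-SVP in the gas phase. The blind forecast of 28.0 kcal/mol for the barrier in electronic energy above the reactant at its lowest located minimum at ωB97M-V/def2-TZVP//B3LYP-D3(BJ)/def2-SVP in the gas phase was 5.7 kcal/mol too low.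

Is the bare electronic energy enough? With zero-point energy included, the step shows a 32.0 kcal/mol barrier in electronic energy with zero-point energy above the reactant at its lowest located minimum at ωB97M-V/def2-TZVP//B3LYP-D3(BJ)/def2-SVP in the gas phase. The enthalpy of activation is the heat content of the transition state minus that of the reactant: the electronic energy difference plus the zero-point and thermal terms. For the enthalpy, the step stands at a 32.0 kcal/mol barrier in enthalpy above the reactant at its lowest located minimum at ωB97M-V/def2-TZVP//B3LYP-D3(BJ)/def2-SVP in the gas phase. Free energy is the next question, and its harmonic form gives a 31.7 kcal/mol barrier in free energy (harmonic, 1 atm) above the reactant at its lowest located minimum at ωB97M-V/def2-TZVP//B3LYP-D3(BJ)/def2-SVP in the gas phase. Do the low modes matter? Treated after Grimme, they give a 31.9 kcal/mol barrier in free energy (low modes after Grimme, 1 atm) above the reactant at its lowest located minimum at ωB97M-V/def2-TZVP//B3LYP-D3(BJ)/def2-SVP in the gas phase. And the standard state? The harmonic free energy at the other standard state stands at a 31.7 kcal/mol barrier in free energy (harmonic, 1 M) above the reactant at its lowest located minimum at ωB97M-V/def2-TZVP//B3LYP-D3(BJ)/def2-SVP in the gas phase. With the low modes after Grimme, that state brings a 31.9 kcal/mol barrier in free energy (low modes after Grimme, 1 M) above the reactant at its lowest located minimum at ωB97M-V/def2-TZVP//B3LYP-D3(BJ)/def2-SVP in the gas phase.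

From where does the count start? The minimum at the reactant end of the path is a starting point of its own, and from it the calculation reaches a 33.8 kcal/mol barrier in electronic energy above the minimum at the reactant end of the path at ωB97M-V/def2-TZVP//B3LYP-D3(BJ)/def2-SVP in the gas phase.

Where does the step lead? The path shows a reaction energy of 2.3 kcal/mol in electronic energy between the minima at the two ends of the path at ωB97M-V/def2-TZVP//B3LYP-D3(BJ)/def2-SVP in the gas phase. Its geometry level shows a reaction energy of 1.9 kcal/mol in electronic energy between the minima at the two ends of the path at B3LYP-D3(BJ)/def2-SVP in the gas phase. The two sides have a reaction energy of 1.3 kcal/mol in electronic energy between the separate, relaxed molecules of the two sides at ωB97M-V/def2-TZVP//B3LYP-D3(BJ)/def2-SVP in the gas phase. The blind forecast of -2.0 kcal/mol for the reaction energy in electronic energy between the separate, relaxed molecules of the two sides at ωB97M-V/def2-TZVP//B3LYP-D3(BJ)/def2-SVP in the gas phase was 3.3 kcal/mol too low.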